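`C/[N:8]=[N+:4](\C)[N-:1]c1cccc(Cl)c1.Cl[C:5]#[CH:9]>>C[N:8]1[N:4](C)[N:1](c2cccc(Cl)c2)[C:5](Cl)=[CH:9]1`

`C/[N:8]=[N+:4](\C)[N-:1]c1c(F)c(F)c(F)c(F)c1F.Cl[C:5]#[CH:9]>>C[N:8]1[N:4](C)[N:1](c2c(F)c(F)c(F)c(F)c2F)[C:5](Cl)=[CH:9]1`

As drawn, from left to right, either reaction is a 1,3-dipolar cycloaddition of an azimine to an alkyne.

Same in both: the alkyne carries a chlorine on C5 and a hydrogen on C9, and the azimine is an open chain of three nitrogens, N8, N4 and N1, with a methyl group on N8 and another on N4. In the chain, N8 is double-bonded to N4, N4 carries the formal plus charge and N1 the formal minus charge. Two bonds form, N8-C9 and N1-C5, one at each end of the chain, and no bond breaks as drawn. N8-N4 drops to a single bond and C9-C5 drops to a double bond.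

The one change is the aryl group on N1. The 3-chlorophenyl member has a benzene ring with a single chlorine, meta to the ring carbon bonded to N1. The pentafluorophenyl member has a fluorine on each of the five remaining ring carbons, including the two next to that ring carbon. Either way the group sits directly on a reacting atom, N1, one end of the new bond N1-C5.

Each product is a neutral five-membered ring of N8, N4, N1, C5 and C9, drawn with no formal charges. The ring keeps both methyl groups on N8 and N4, the aryl group on N1, the chlorine on C5 and the hydrogen on C9, with a double bond between the two ring carbons.

Both levels use one set of geometries, optimised at B3LYP-D3(BJ)/def2-SVP; every barrier below is an electronic energy in the gas phase; a barrier means, for both members, the height above the separated molecules; at 1.0 kcal/mol or less a gap counts as too close to call.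

At M06-2X/def2-TZVP one finds a barrier of 14.4 kcal/mol for the 3-chlorophenyl member and of 19.9 kcal/mol for the pentafluorophenyl member; between the two lies a gap of 5.5 kcal/mol, the 3-chlorophenyl member being the lower.

At ωB97M-V/def2-TZVP the barrier is 13.2 kcal/mol for the 3-chlorophenyl member and 19.3 kcal/mol for the pentafluorophenyl member, a gap of 6.1 kcal/mol with the 3-chlorophenyl member as the lower.

Between M06-2X/def2-TZVP and ωB97M-V/def2-TZVP the two barriers move by -1.2 kcal/mol (the 3-chlorophenyl member) and -0.6 kcal/mol (the pentafluorophenyl member); the gap, the pentafluorophenyl member's barrier less the 3-chlorophenyl member's, goes from +5.5 kcal/mol to +6.1 kcal/mol: a move of 0.6 kcal/mol.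

Over 570 counted pairs, made of 377 reactions of this class, the same change of level moves a barrier by 1.0 kcal/mol in the median and a pair's gap by 0.4 kcal/mol, sizes without sign; eight of ten gaps move by 0.8 kcal/mol or less; of the 402 pairs whose gap is called at M06-2X/def2-TZVP, the order at ωB97M-V/def2-TZVP is the same in 358, the reverse in none and too close to call in 44; the count takes in this pair too.

If a further pair of this class is in question, the gap at M06-2X/def2-TZVP stands for the gap at ωB97M-V/def2-TZVP, give or take 0.8 kcal/mol in eight cases of ten; against a gap's 0.4 kcal/mol, a barrier's own median move is 1.0 kcal/mol: twice as much or more; these numbers leave aside how near either level comes to the truth.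

The gap of this pair moves by 0.6 kcal/mol, which lies within the 0.8 kcal/mol that covers eight cases of ten; the 3-chlorophenyl member has the lower barrier at M06-2X/def2-TZVP and at ωB97M-V/def2-TZVP alike: the order holds.

How often such an estimate holds was counted on some computed cases of the class; for further cases it may hold less often.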